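`[BH3-:1][NH3+:4].COc1ccccc1[C:9](C(F)F)=[O:2]`

You want four bonds in front of you, H4-O2, H1-C9, H4-N4 and B1-H1, and the labels on this drawing tell you where they lie: `[BH3-:1][NH3+:4].COc1ccccc1[C:9](C(F)F)=[O:2]>>[BH2:1][NH2:4].COc1ccccc1[C@@H:9](C(F)F)[OH:2]`. As drawn, from left to right, this step is a transfer of two hydrogens from an amine borane to a carbonyl group.

What are you looking at on the left? One molecule is ammonia borane, with a formal negative charge on B1 and a formal positive charge on N4. The other is a ketone. Its carbonyl carbon C9 bears a difluoromethyl group and a benzene ring, and that ring has a methoxy group on the carbon next to the one joined to C9.

Where does each hydrogen start and where does it end up? H1 starts on boron: B1-H1 breaks, and H1-C9 is a new bond. H4 starts on nitrogen: H4-N4 breaks, and H4-O2 forms. What becomes of the carbonyl group? C9-O2 drops to a single bond, and O2 is the oxygen of a hydroxyl group on the right.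

And what are the two molecules on the right? The ketone has become a secondary alcohol. C9 carries four different groups there, and the drawing fixes one of the two mirror forms. The ammonia borane has become aminoborane: B1 and N4 each hold two hydrogens where they held three, and neither atom is drawn with a formal charge.

Each reaction energy is the difference between the separate, relaxed molecules of the two sides: what the product side has, less what the reactant side has; throughout this class two molecules become two others; the geometries, the harmonic frequencies and the energies all come from one level, B3LYP-D3(BJ)/def2-SVP in the gas phase; 298.15 K, every species an ideal gas at 1 atm. The correction of this step is +1.8 kcal/mol: its reaction energy is -25.3 kcal/mol in electronic energy and -23.5 kcal/mol in free energy. By itself the entropy term is +0.5 kcal/mol: no molecule is gained or lost, so little free motion is traded for vibration or back; the remaining +1.3 kcal/mol of the correction comes from zero-point energy and thermal enthalpy. Across all classes, over 2,071 computed steps in which two molecules become two others (none larger than 23 non-hydrogen atoms), the middle one of the corrections is +1.9 kcal/mol; four in five stay between +0.1 kcal/mol and +3.7 kcal/mol; a step of an unknown class can go by this: add 1.9 kcal/mol to its electronic reaction energy, give or take 1.8 kcal/mol. A step run backwards has the opposite correction, though, so that estimate holds only for steps like those counted. Within the class, over 296 counted steps, the correction has its median at +2.2 kcal/mol; +1.1 kcal/mol to +2.9 kcal/mol holds four of five; the step told here stands inside that range. For a further step of the class: add 2.2 kcal/mol to its electronic reaction energy to obtain the one in free energy; margin 1.1 kcal/mol, that range's farthest reach from its median; neither margin says how accurate a reaction energy is at this level: each measures the spread of the correction. This step by the coarser rule: -23.4 kcal/mol, against -23.5 kcal/mol from the calculation, a gap of 0.1 kcal/mol, inside that rule's margin of 1.8 kcal/mol. With the class's median instead, -25.3 kcal/mol plus 2.2 kcal/mol makes -23.1 kcal/mol, 0.4 kcal/mol away from the computed -23.5 kcal/mol, inside the class's margin of 1.1 kcal/mol; the nearer estimate is the coarser one.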